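`CCC[CH2:7][CH2:1][Se@:9](C)=[O:6]`

A: Selenium, Se9, carries a methyl group, O6 and the methylene carbon C1; next to C1 stands C7, which bears H7 and a propyl chain. The step as drawn is `CCC[CH2:7][CH2:1][Se@:9](C)=[O:6]>>CCC[CH:7]=[CH2:1].C[Se:9][OH:6]`.

B: What has to change?

A: H7-O6 forms, H7-C7 breaks and C1-Se9 breaks, while C7-C1 rises to a double bond and Se9-O6 drops to a single bond. The step drawn here, read from left to right, is a selenoxide syn elimination.

B: From the structures alone, what would one expect of the climb?

A: The forecaster reasoned that the selenium-oxygen bond was strongly polarised and that the oxygen was strongly basic toward H7. It judged the carbon-selenium bond to be weak. The unactivated alkyl chain should make this a fairly neutral case, so the step should still go readily.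

B: And the energy balance?

A: The forecaster expected the new oxygen-hydrogen bond to be strong. It reasoned that the dipolar character of the selenoxide would be relieved. Losing a carbon-hydrogen bond would be costly, but the forecaster concluded that the step should release energy.

B: So how high is the climb?

A: Here, energies are given in electronic energy at ωB97M-V/def2-TZVP//B3LYP-D3(BJ)/def2-SVP in the gas phase, unless something else is named, and a barrier is counted from the reactant at its lowest located minimum. The reactant faces a barrier of 25.8 kcal/mol in electronic energy above the reactant at its lowest located minimum at ωB97M-V/def2-TZVP//B3LYP-D3(BJ)/def2-SVP in the gas phase. The blind forecast of 22.0 kcal/mol for the barrier in electronic energy above the reactant at its lowest located minimum at ωB97M-V/def2-TZVP//B3LYP-D3(BJ)/def2-SVP in the gas phase was 3.8 kcal/mol too low.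

B: Where else can the count begin?

A: The minimum at the reactant end of the path is a starting point of its own. Counted there, the step has a barrier of 26.3 kcal/mol in electronic energy above the minimum at the reactant end of the path at ωB97M-V/def2-TZVP//B3LYP-D3(BJ)/def2-SVP in the gas phase.

B: And if the geometries stay put while the method changes?

A: With the saddle point and the minima on both sides kept as optimised at B3LYP-D3(BJ)/def2-SVP, the barrier in electronic energy above the reactant at its lowest located minimum in the gas phase comes to 19.6 kcal/mol at B3LYP-D3(BJ)/def2-SVP, 21.1 kcal/mol at B3LYP-D3(BJ)/def2-TZVP, 25.3 kcal/mol at M06-2X/def2-TZVP, 21.0 kcal/mol at PBE0-D3(BJ)/def2-SVP and 25.8 kcal/mol at ωB97M-V/def2-TZVP.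

B: What does each change amount to, against the geometry's own level?

A: With the functional unchanged, in electronic energy in the gas phase, the change from B3LYP-D3(BJ)/def2-SVP to B3LYP-D3(BJ)/def2-TZVP//B3LYP-D3(BJ)/def2-SVP raises the barrier, counted from the reactant at its lowest located minimum, by 1.5 kcal/mol. With the basis unchanged, in electronic energy in the gas phase, the change from B3LYP-D3(BJ)/def2-SVP to PBE0-D3(BJ)/def2-SVP//B3LYP-D3(BJ)/def2-SVP raises the barrier, counted from the reactant at its lowest located minimum, by 1.4 kcal/mol. With both exchanged, in electronic energy in the gas phase, the change from B3LYP-D3(BJ)/def2-SVP to M06-2X/def2-TZVP//B3LYP-D3(BJ)/def2-SVP raises the barrier, counted from the reactant at its lowest located minimum, by 5.7 kcal/mol.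

B: Where does the step lead?

A: The path shows a reaction energy of -4.5 kcal/mol in electronic energy between the minima at the two ends of the path at ωB97M-V/def2-TZVP//B3LYP-D3(BJ)/def2-SVP in the gas phase. The same path also shows a reaction energy of -7.6 kcal/mol in electronic energy between the minima at the two ends of the path at B3LYP-D3(BJ)/def2-SVP in the gas phase. The step has a reaction energy of 1.1 kcal/mol in electronic energy between the separate, relaxed molecules of the two sides at ωB97M-V/def2-TZVP//B3LYP-D3(BJ)/def2-SVP in the gas phase. The blind forecast of -10.0 kcal/mol for the reaction energy in electronic energy between the separate, relaxed molecules of the two sides at ωB97M-V/def2-TZVP//B3LYP-D3(BJ)/def2-SVP in the gas phase was 11.1 kcal/mol too low.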